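`C[C:9](C)=[N+:1]=[N-:8].CS/[CH:3]=[CH:6]/C`

Five atoms make up the ring in which the bonds change: C9, N1 and N8 of one partner, C3 and C6 of the other. The first partner is `CC(C)=[N+]=[N-]`, drawn with labels as `C[C:9](C)=[N+:1]=[N-:8]`. In it C9 carries two methyl groups and is doubly bonded to N1, which bears a formal positive charge; N8, at the end of the chain, bears the formal negative charge. The second partner is `C/C=C/SC`, with labels `CS/[CH:3]=[CH:6]/C`. Its double bond joins C3, which holds the methylthio group, to C6, which holds a methyl group. The product `CS[C@H]1[C@H](C)N=NC1(C)C` is a ring of five atoms, and its labelled form `CS[C@@H:3]1[C:9](C)(C)[N:1]=[N:8][C@H:6]1C` tells which atom has gone where.

Two bonds form. C9-C3 forms between the carbon with the two methyl groups and the carbon with the sulfur substituent. N8-C6 forms between the terminal nitrogen and the carbon with the methyl group. Within the partners, C9-N1 drops to a single bond, and C3-C6 drops to a single bond as well. The formal charges on N1 and N8 are gone in the product, where a double bond is drawn between these two atoms.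

The drawn structures leave several things open. Do the two new bonds change together or one after the other? Where on the path does the transition state lie? How high is the barrier?

Two conventions are needed for the walk from the reactant end to the product end. On the bonds, by bond order is meant the Wiberg bond order in the IAO basis, by charge the IAO charge. On the energies, what follows is electronic energy at B3LYP-D3(BJ)/def2-SVP in the gas phase wherever nothing else is named, with each barrier counted from the complex of the two partners.

Near the reactant end, the things to look at are the two gaps across which the new bonds are to close, C9 to C3 and N8 to C6, and the energy of the pair. In the calculation, 3% into the stretch of the path in which the bonds change, the electronic energy at B3LYP-D3(BJ)/def2-SVP in the gas phase stands at 9.2 kcal/mol above the complex of the two partners; C9-C3 is 2.72 Å long (bond order 0.05), N8-C6 is 2.58 Å long (0.06).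

The next thing to look at is the place of the saddle point, and here the transition state lies at 40% of the stretch of the path in which the bonds change. By the computed bond orders, judged by how far the bond changes have come, the transition state is early. The same two contacts can be compared at this geometry: at the transition state, C9-C3 and N8-C6 are about equally far along.

Beyond the saddle point the same two distances and their bond orders are taken again, side by side, at the middle of the stretch. There, 50% into the stretch of the path in which the bonds change, the electronic energy at B3LYP-D3(BJ)/def2-SVP in the gas phase stands at 18.0 kcal/mol above the complex of the two partners; C9-C3 is 2.18 Å long (bond order 0.47), N8-C6 is 2.11 Å long (0.46).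

What remains of the first question is the sequence over the whole path. How many stages does the path have, and is one of the two closures finished while the other is still open? As to the stages, the path runs in one stage. As to the sequence, along the path C9-C3 and N8-C6 change together.

The last question is the height of the climb. The optimised saddle point corresponds to a barrier of 19.5 kcal/mol in electronic energy above the complex of the two partners at B3LYP-D3(BJ)/def2-SVP in the gas phase. A single-point energy on the same geometries yields a barrier of 21.3 kcal/mol in electronic energy above the complex of the two partners at ωB97M-V/def2-TZVP//B3LYP-D3(BJ)/def2-SVP in the gas phase.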